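`C[C:4]#[CH:9].C1CC1[S:8][OH:6]>>C/[CH:4]=[CH:9]/[S@:8](C1CC1)=[O:6]`

`C[C:4]#[CH:9].CCC[S:8][OH:6]>>CCC[S@@:8](/[CH:9]=[CH:4]/C)=[O:6]`

The two reactions drawn here belong to one class: read from left to right, each is a syn addition of a sulfenic acid to an alkyne over five centres, giving the vinyl sulfoxide.

One group separates the two structures: the cyclopropyl member has a cyclopropyl group on S8, and the propyl member has an open propyl chain there. That group sits directly on S8, an atom that gains a bond in the reaction. Everything else is the same in both members. The alkyne partner is propyne, with a methyl group on C4 and a terminal hydrogen on C9. The other partner is a sulfenic acid, with S8 bonded to O6 and O6 bonded to H6. The O6-H6 bond breaks and the C4-H6 bond forms, moving H6 from oxygen to carbon. In the same step, the C9-S8 bond forms, so sulfur ends up on the terminal alkyne carbon. C4-C9, a triple bond in the alkyne, is a double bond in the product, and S8-O6 goes from a single to a double bond. Each product is a sulfoxide: S8 carries O6, its cyclopropyl or propyl group, and a propenyl chain joined through C9.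

Either member's barrier starts from the separated molecules; a gap is called only where it is larger than 1.0 kcal/mol; no structure is optimised anew for either level: the geometries are those of B3LYP-D3(BJ)/def2-SVP; the numbers compared are electronic energies in the gas phase.

At B3LYP-D3(BJ)/def2-SVP the calculation gives 11.8 kcal/mol for the cyclopropyl member and 11.8 kcal/mol for the propyl member; to the tenth there is no gap: too close to call.

At B3LYP-D3(BJ)/def2-TZVP, the cyclopropyl member has a barrier of 14.8 kcal/mol and the propyl member one of 13.0 kcal/mol, a gap of 1.8 kcal/mol with the propyl member as the lower.

The barriers move by +3.0 kcal/mol for the cyclopropyl member and by +1.2 kcal/mol for the propyl member between B3LYP-D3(BJ)/def2-SVP and B3LYP-D3(BJ)/def2-TZVP; the gap, the propyl member's barrier less the cyclopropyl member's, goes from 0.0 kcal/mol to -1.8 kcal/mol: a move of 1.8 kcal/mol.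

Across 274 counted pairs of 197 reactions in this class, by size, the median move is 1.8 kcal/mol for a barrier and 0.4 kcal/mol for a gap, and eight gaps of ten move by 0.8 kcal/mol or less; taken over the 119 pairs whose gap is called at B3LYP-D3(BJ)/def2-SVP: the same order at B3LYP-D3(BJ)/def2-TZVP in 102, the other order in none, too close to call in 17; the class's count takes in this pair too.

Where a further pair of the class comes in, the gap at B3LYP-D3(BJ)/def2-SVP stands for the gap at B3LYP-D3(BJ)/def2-TZVP, give or take 0.8 kcal/mol in eight cases of ten; against a gap's 0.4 kcal/mol, a barrier's own median move is 1.8 kcal/mol: twice as much or more; none of these numbers says how accurate either level is.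

Here the gap moves by 1.8 kcal/mol, which is beyond the allowance of 0.8 kcal/mol; and an order that cannot be called at B3LYP-D3(BJ)/def2-SVP is called at B3LYP-D3(BJ)/def2-TZVP: the lower barrier is the propyl member's.

How often such an estimate holds was counted on some computed cases of the class; for further cases it may hold less often.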